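Notes to self on `CC1C[C:2](C)(C)[C:4]1=O.[H][H]>>CC(C[CH:2](C)C)[CH:4]=O`. Start with what is drawn. The ketone `CC1C[C:2](C)(C)[C:4]1=O` is a four-membered ring. C4 is the carbonyl carbon, and C2 sits right beside it in the ring. C2 carries two methyl groups, so it has four carbon neighbours and no hydrogen of its own. The ring carbon on the other side of C4 carries one methyl group. The partner is plain dihydrogen, `[H][H]`, atoms Ha and Hb.

Four bonds change. The ring bond C2-C4 breaks. Ha-Hb breaks as well. C2-Ha forms and C4-Hb forms. The ring is gone in the open-chain aldehyde `C[CH:2](C)CC(C)[CH:4]=O`, where C4 has become the aldehyde carbon and C2 is part of an isopropyl end. The four reacting atoms make a ring of four at the transition state.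

What would one say from the structures alone? The forecaster reasoned that this is a four-centre exchange with nothing to help split the dihydrogen, so the barrier should be very costly. It thought that opening the small ring at its quaternary carbon would soften that cost somewhat. The forecaster pictured C4 as an electrophilic carbon that could take up Hb with hydride-like character. C4-Hb was therefore expected to develop ahead of C2-Ha. The forecaster concluded that the path would run in two stages across one saddle, with transfer to C4 expected to open it and the ring opening plus closure of C2-Ha expected to finish it. It reasoned that the transition state should sit at a central position.

Conventions for everything below: barriers are counted from the complex of the two partners; unless something else is named they are given in electronic energy, in the gas phase, at B3LYP-D3(BJ)/def2-SVP. Also, by bond order is meant the Wiberg bond order in the IAO basis, by charge the IAO charge.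

Now walk the path from the reactant end. The thing to look at on the way up is where the two hydrogens stand relative to their carbons, and what the ring bond is doing. The calculation gives this snapshot of the molecule: at 26% of the stretch of the path in which the bonds change the electronic energy at B3LYP-D3(BJ)/def2-SVP in the gas phase is 49.9 kcal/mol above the complex of the two partners, with C2-Ha at 1.92 Å (bond order 0.02), C4-Hb at 1.82 Å (0.10), Ha-Hb at 0.79 Å (0.73), C2-C4 at 1.91 Å (0.66).

Where is the top? According to the calculation, the transition state lies at 43% of the stretch of the path in which the bonds change. On the position: the blind forecast that the transition state would be central holds: judged by how far the bond changes have come, the transition state is central.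

How high is it? The calculation gives a barrier of 65.6 kcal/mol in electronic energy above the complex of the two partners at B3LYP-D3(BJ)/def2-SVP in the gas phase. Single points on the same geometry give a barrier of 69.5 kcal/mol in electronic energy above the complex of the two partners at ωB97M-V/def2-TZVP//B3LYP-D3(BJ)/def2-SVP in the gas phase. On the height: the blind forecast of 88.0 kcal/mol for the barrier in electronic energy above the complex of the two partners at B3LYP-D3(BJ)/def2-SVP in the gas phase came out 22.4 kcal/mol too high.

Next question, how the four bond changes stand at the saddle. The calculation finds that at the transition state, Ha-Hb is further along than C2-Ha, and that at the transition state, C2-Ha is less advanced than C2-C4. On the sequence of the two new bonds to hydrogen: the blind forecast that C4-Hb would change before C2-Ha along the path has the numbers leaning its way: they put C4-Hb ahead on the way up, though not by enough on every measure for a firm call. On the shape of the path: the forecast that the path would run in two stages does not hold: the path has a single stage.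

Finally the product end. Check the two new bonds to hydrogen, the distance between Ha and Hb, and the gap where the ring bond used to be; the calculation shows that at 98% of the stretch of the path in which the bonds change the electronic energy at B3LYP-D3(BJ)/def2-SVP in the gas phase is 2.6 kcal/mol above the complex of the two partners, with C2-Ha at 1.10 Å (bond order 0.81), C4-Hb at 1.12 Å (0.88), Ha-Hb at 1.74 Å (0.00), C2-C4 at 2.33 Å (0.06).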